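The bonds to break in `N#C[C:5]1=[C:3](c2ccc([N+](=O)[O-])cc2)[C@H:9]2O[C@@H:8]1[CH:1]=[CH:6]2>>N#C[C:5]#[C:3]c1ccc([N+](=O)[O-])cc1.o1[cH:9][cH:6][cH:1][cH:8]1` are C9-C3 and C8-C5. No new link between separate atoms has to be made: what gets made is extra bonding between atoms that are already neighbours, at C9-C6, C1-C8 and C5-C3, while C6-C1 gives up its double bond.

Start with the left side. It is a bicyclic skeleton: C9 and C8 are the two bridgehead carbons, each with one hydrogen, and a single oxygen bridges them. A ring of six carbons runs C9, C3, C5, C8, C1, C6 and back to C9. It has two double bonds, C5-C3 and C6-C1. C3 bears the nitrophenyl group, C5 bears the cyano group, and C1 and C6 each carry a hydrogen.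

Now cut C9-C3 and C8-C5, and the skeleton comes apart into two molecules. One contains C3 and C5: C5-C3 rises to a triple bond, the nitrophenyl group stays on C3 and the cyano group stays on C5. That is the alkyne `N#CC#Cc1ccc([N+](=O)[O-])cc1`. The other contains the oxygen with C9, C6, C1 and C8, a five-membered ring: C9-C6 rises to a double bond, C1-C8 rises to a double bond and C6-C1 drops to a single bond. That is furan `c1ccoc1`.

Drawn with arrows, three pairs of electrons shift around the ring of six carbons. The pair of C9-C3 goes to C9-C6, the double-bond pair of C6-C1 goes to C1-C8, and the pair of C8-C5 goes to C5-C3. Read from right to left, the step is a Diels-Alder addition of furan across the triple bond of the alkyne; read from left to right, it is that addition undone.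

What does it take to pull this skeleton apart? No structure was relaxed in a solvent: each number there rests on single points at the gas-phase geometries and is set against the gas phase; energies are electronic, at B3LYP-D3(BJ)/def2-SVP, the barrier counted from the minimum at the reactant end of the path; 0.5 kcal/mol or less counts as about the same. For the cleavage of the bicyclic skeleton the calculation gives a barrier of 33.4 kcal/mol in the gas phase. For acetonitrile, the conductor-like model lowers the barrier by 0.5 kcal/mol; SMD raises it by 0.2 kcal/mol: both count as about the same as in the gas phase. For toluene, the conductor-like model lowers the barrier by 0.2 kcal/mol; SMD raises it by 0.2 kcal/mol: both count as about the same as in the gas phase. Between the two solvents in the conductor-like model the barrier differs by 0.3 kcal/mol, which counts as about the same. Charges are IAO charges. The labelled atoms are C9 and C8, the two carbons bearing the bridging oxygen, C3 and C5 of one ring double bond, and C6 and C1 of the other; at them C9-C3 and C8-C5 break, C9-C6 and C1-C8 rise to double bonds, C6-C1 drops to a single bond and C5-C3 rises to a triple bond. The labelled atoms bear about as much charge, whatever its sign, at the transition state as at the reactant end of the path. Of every 100 steps computed alike whose labelled atoms bear about as much charge, signs aside, at the transition state, acetonitrile in the conductor-like model lowers the barrier in 46, leaves it about the same in 36 and raises it in 18: this step is one of the 36 with about the same barrier; in SMD acetonitrile leaves this step's barrier about the same.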